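`COC(C)(C)C[CH2:5][CH2:6][NH2:8]`

C5-H6 has to form, and C6-H6 and C6-C5 have to break, in `COC(C)(C)C[CH2:5][CH2:6][NH2:8]>>[NH2+:8]=[CH-:6].COC(C)(C)C[CH3:5]`. A class here gathers steps in which the same bonds change; in this step a carbon-hydrogen bond forms, a carbon-carbon bond breaks, a carbon-hydrogen bond breaks and a carbon-nitrogen single bond becomes a double bond; its fellow members are steps that start from one molecule, from two public data sets, recomputed here. Of a structure only the changing bonds, and which of them have an atom in common, decide on membership; 10 non-hydrogen atoms is the largest member's size. The reactant is one open-chain molecule, with a primary amine at one end of a carbon chain and a methyl ether at the other. N8 carries two hydrogens and is bonded to C6, a methylene carbon that carries H6 and one other hydrogen. C6 is bonded to C5, also a methylene carbon. C5 is joined through one further methylene carbon to a carbon bearing two methyl groups and the methoxy group. In this step, the C6-H6 bond breaks and the C5-H6 bond forms. The C6-C5 bond breaks in the same step, so the chain comes apart into two molecules. The C6-N8 bond rises to a double bond. In the small product, `[CH-:6]=[NH2+:8]`, C6 now bears one hydrogen and a formal negative charge, and N8 bears a formal positive charge. In the ether product, `[CH3:5]CC(C)(C)OC`, C5 is now a methyl carbon. At the saddle point, three of the four named atoms form a ring and the fourth lies outside it. Barriers from the minimum at the reactant end of the path, in electronic energy, in the gas phase, on geometries optimised at B3LYP-D3(BJ)/def2-SVP. At B3LYP/def2-SVP this step's barrier is 73.9 kcal/mol, at B3LYP-D3(BJ)/def2-SVP 73.6 kcal/mol: a move by -0.3 kcal/mol. Its class, 94 steps computed alike, has a median of 0.0 kcal/mol for that change, with eight of ten from -0.5 kcal/mol to +0.4 kcal/mol: this step lies inside that span. A small median move, 0.0 kcal/mol: the allowance is what to mind; for a next step of this class computed alike, add the class's median to its barrier at B3LYP/def2-SVP and allow 0.5 kcal/mol either way for the barrier at B3LYP-D3(BJ)/def2-SVP: it held in eight of ten or more of these steps. Left as it stands, this step's 73.9 kcal/mol at B3LYP/def2-SVP lies 0.3 kcal/mol from its barrier at B3LYP-D3(BJ)/def2-SVP; once the median is added the distance is 0.3 kcal/mol (the sum: 73.9 kcal/mol): within the allowance. The 94 steps counted include this step.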